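`Fc1cccc([N:6]=[N+:7]=[N-:9])c1.N#C[C:1]#[C:4]C#N`

Student: How do I follow this reaction in my head, from the two molecules to the ring, with no computer at hand?

Tutor: Start with the bonds that have to be made and broken. N6-C1 forms and N9-C4 forms, and as drawn no bond breaks outright. Here is the reaction, with labels on the reacting atoms: `Fc1cccc([N:6]=[N+:7]=[N-:9])c1.N#C[C:1]#[C:4]C#N>>N#C[c:1]1[n:6](-c2cccc(F)c2)[n:7][n:9][c:4]1C#N`

As drawn, from left to right, this step is a 1,3-dipolar cycloaddition of an azide to an alkyne.

Now read the labels off the azide, `Fc1cccc([N:6]=[N+:7]=[N-:9])c1`. N6 is the nitrogen that carries the fluorinated benzene ring, N7 is the central nitrogen with the formal plus charge, and N9 is the terminal nitrogen with the formal minus charge. Then the alkyne, `N#C[C:1]#[C:4]C#N`. C1 and C4 are the two carbons of the triple bond, and each of them carries a cyano group. In the product, `N#C[c:1]1[n:6](-c2cccc(F)c2)[n:7][n:9][c:4]1C#N`, there is a new ring of five atoms, three nitrogens and two carbons. The fluorinated benzene ring stays on N6, and the cyano groups stay on C1 and C4. Keep an eye as well on C1-C4, drawn as a triple bond in the alkyne, and on N7-N9, drawn as a double bond in the azide.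

The drawing leaves the path itself open, so we turn to the calculation. Two conventions come in here. Unless something else is named, an energy here is an electronic energy at B3LYP-D3(BJ)/def2-SVP in the gas phase and a barrier is counted from the complex of the two partners. By bond order is meant the Wiberg bond order in the IAO basis.

The path has a single stage. Where does the transition state lie? The transition state is reached at 35% of the stretch of the path in which the bonds change. Look there at the atoms N6, C1, N9 and C4: the point at 35% of the stretch of the path in which the bonds change has an electronic energy at B3LYP-D3(BJ)/def2-SVP in the gas phase of 18.3 kcal/mol above the complex of the two partners, with 2.13 Å for N6-C1 (bond order 0.29), 2.15 Å for N9-C4 (0.30).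

How high is that saddle point? The calculation gives an 18.3 kcal/mol barrier at B3LYP-D3(BJ)/def2-SVP in the gas phase, in electronic energy, above the complex of the two partners. Beside it stands a 20.3 kcal/mol barrier at ωB97M-V/def2-TZVP//B3LYP-D3(BJ)/def2-SVP in the gas phase, in electronic energy, above the complex of the two partners.

How far have the forming bonds come at that saddle point? The two forming bonds have made 23% of their change in bond order at the transition state, on average: by that measure (under 40% early, over 60% late) it is early; where it lies on the way, in per cent of the stretch, is another measure. Is one of the two new bonds in front there? At the transition state, N6-C1 and N9-C4 are about equally far along. And along the path, do they change together or one after the other? Along the path N9-C4 and N6-C1 change together. At what point is each of them half changed? N6-C1 is half changed at 59% of the stretch of the path in which the bonds change, and N9-C4 is half changed at 58% of that stretch.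

Then take N6-C1 and N9-C4 again: the point at 100% of the stretch of the path in which the bonds change has an electronic energy at B3LYP-D3(BJ)/def2-SVP in the gas phase of 42.1 kcal/mol below the complex of the two partners, with 1.45 Å for N6-C1 (bond order 1.15), 1.40 Å for N9-C4 (1.25).

From the point at 100% of that stretch the energy has 17.1 kcal/mol yet to fall to the minimum at the product end of the path. The whole step comes to a -59.2 kcal/mol reaction energy at B3LYP-D3(BJ)/def2-SVP in the gas phase, in electronic energy, between the minima at the two ends of the path.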